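What do the structures as drawn tell? In `C[CH2:4][CH2:1][Se@:6](C)=[O:5]` the selenium Se6 carries a methyl group, the oxygen O5 and the methylene carbon C1. C1 is joined to C4, which bears a methyl group and the hydrogen H4. On the product side stand `[CH2:1]=[CH:4]C` and `C[Se:6][OH:5]`. In the same step H4-O5 forms, H4-C4 breaks, C1-Se6 breaks, Se6-O5 drops to a single bond, and C4-C1 rises to a double bond. The reacting atoms form a ring of five atoms at the transition state.

How high should the barrier be? The forecaster reasoned that the bond from a primary carbon to selenium would be weak and long and should help the cleavage. It thought that the methyl group on C4 would lend some stabilization to the developing alkene. The forecaster argued that a methyl group on selenium should place the barrier toward the upper end for eliminations of this kind. For the reaction energy the forecaster expected a mildly exothermic balance of bonds made and bonds given up.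

A convention is needed before any energy: energies are given in electronic energy at M06-2X/def2-TZVP//B3LYP-D3(BJ)/def2-SVP in the gas phase, unless something else is named, and a barrier is counted from the reactant at its lowest located minimum. At this level the saddle point gives a barrier of 25.6 kcal/mol. On the height, the forecast of 21.0 kcal/mol for the barrier came out 4.6 kcal/mol too low. On the balance between the two sides, the blind forecast of -6.0 kcal/mol for the reaction energy between the separate, relaxed molecules of the two sides at M06-2X/def2-TZVP came out 6.3 kcal/mol too low.

What does the kind of energy do to this number? Zero-point energy is the vibrational energy that a molecule keeps even at absolute zero. At this level, going from electronic energy to electronic energy with zero-point energy lowers the barrier by 3.7 kcal/mol. Enthalpy adds the thermal energy of motion at the chosen temperature. The calculation gives a barrier of 21.8 kcal/mol in enthalpy above the reactant at its lowest located minimum at M06-2X/def2-TZVP//B3LYP-D3(BJ)/def2-SVP in the gas phase. Free energy brings in the entropy as well, here with every vibration taken as a harmonic oscillator. The calculation then gives a barrier of 22.3 kcal/mol in free energy (harmonic, 1 atm) above the reactant at its lowest located minimum at M06-2X/def2-TZVP//B3LYP-D3(BJ)/def2-SVP in the gas phase.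

How are the soft vibrations handled? In the treatment after Grimme the entropy of each vibration is a blend of a harmonic oscillator's and a free rotor's, and the softer the vibration, the more of the rotor goes into it; zero-point energy and enthalpy stay harmonic. With it the calculation gives a barrier of 22.0 kcal/mol in free energy (low modes after Grimme, 1 atm) above the reactant at its lowest located minimum at M06-2X/def2-TZVP//B3LYP-D3(BJ)/def2-SVP in the gas phase.

From where is the climb counted? Another starting point is the end of the path itself, and the calculation gives a barrier of 25.6 kcal/mol in electronic energy above the minimum at the reactant end of the path at M06-2X/def2-TZVP//B3LYP-D3(BJ)/def2-SVP in the gas phase.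

What do other levels give on the same geometry? In the calculations, the same saddle point gives a barrier in electronic energy above the reactant at its lowest located minimum of 18.7 kcal/mol at B3LYP-D3(BJ)/def2-SVP, 21.2 kcal/mol at B3LYP-D3(BJ)/def2-TZVP, 20.2 kcal/mol at PBE0-D3(BJ)/def2-SVP, 23.0 kcal/mol at ωB97M-V/def2-SVP and 25.6 kcal/mol at M06-2X/def2-TZVP.

What does a surrounding medium do? At the geometry's own level, going from the gas phase to a conductor-like polarizable continuum model of toluene at B3LYP-D3(BJ)/def2-SVP raises the barrier by 1.5 kcal/mol, and going from the gas phase to a conductor-like polarizable continuum model of acetonitrile at B3LYP-D3(BJ)/def2-SVP raises the barrier by 2.9 kcal/mol.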